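`CC(N)[N+:1](C)([O-:9])[C:2](C)(C)C`

Start with the bonds to be made and broken, C2-O9 and C2-N1, in this reaction: `CC(N)[N+:1](C)([O-:9])[C:2](C)(C)C>>CC(N)[N:1](C)[O:9][C:2](C)(C)C`. A class here gathers steps in which the same bonds change; in this step a carbon-oxygen bond forms and a carbon-nitrogen bond breaks; its fellow members are steps that start from one molecule, from a public data set, recomputed here. Membership goes by the changing bonds and by which of them share an atom, not by what else the molecule bears; the largest member has 10 non-hydrogen atoms. What is the starting molecule? It is an open-chain amine oxide, and you need to watch three of its atoms: N1, O9 and C2. What does N1 carry? It carries four groups: O9, C2, a methyl group, and a carbon that bears a methyl group, an amino group and a hydrogen. With four bonds, N1 is drawn with a formal positive charge. O9 is bonded to N1 alone and is drawn with a formal negative charge, so the molecule is neutral overall, with opposite charges on neighbouring atoms. And C2? It is a quaternary carbon with three methyl groups and N1 as its neighbours, which makes it the central carbon of a tert-butyl group on nitrogen. C2 and O9 are both bonded to N1, and the two changing bonds share C2. What is new in the product? C2-O9 is the new bond, and C2-N1 is lost. C2 now bears O9 beside its three methyl groups, O9 bears N1 and C2, and N1 is a three-bonded nitrogen. The product is an alkoxyamine, with both formal charges gone. Barriers from the minimum at the reactant end of the path, in electronic energy, in the gas phase, on geometries optimised at B3LYP-D3(BJ)/def2-SVP. This step's barrier reads 50.9 kcal/mol at B3LYP-D3(BJ)/def2-SVP and 53.1 kcal/mol at ωB97M-V/def2-TZVP, a move by +2.2 kcal/mol. Its class, 145 steps computed alike, has a median of +0.6 kcal/mol for that change, with eight of ten from -2.4 kcal/mol to +2.8 kcal/mol: this step lies inside that span. The class moves by +0.6 kcal/mol in the median, by less than its allowance; on a single step the median may help or not; for a next step of this class computed alike, add the class's median to its barrier at B3LYP-D3(BJ)/def2-SVP and allow 3.0 kcal/mol either way for the barrier at ωB97M-V/def2-TZVP: of the steps counted, eight of ten or more bear that out. Left as it stands, this step's 50.9 kcal/mol at B3LYP-D3(BJ)/def2-SVP lies 2.2 kcal/mol from its barrier at ωB97M-V/def2-TZVP; once the median is added the distance is 1.6 kcal/mol (the sum: 51.5 kcal/mol): within the allowance. This step is one of the 145 steps counted.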